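`COc1ccc([C:8]2=[C:3](C(F)(F)F)[CH2:4][O:7][C:5](=O)[CH2:9]2)cc1>>COc1ccc([C:8]([C:3](C(F)(F)F)=[CH2:4])=[CH2:9])cc1.O=[C:5]=[O:7]`

`N#Cc1ccc([C:8]2=[C:3](C(F)(F)F)[CH2:4][O:7][C:5](=O)[CH2:9]2)cc1>>N#Cc1ccc([C:8]([C:3](C(F)(F)F)=[CH2:4])=[CH2:9])cc1.O=[C:5]=[O:7]`

Taken from left to right as drawn, the one reaction is a retro-hetero-Diels-Alder loss of carbon dioxide from a 3,6-dihydro-2-pyranone to a diene and so is the other.

The 4-methoxyphenyl member and the 4-cyanophenyl member share one skeleton: a six-membered ring of C3, C4, O7, C5, C9 and C8, with a trifluoromethyl group on C3 and a carbonyl oxygen on C5. That ring molecule is the whole left-hand side of each reaction. The right-hand side holds two molecules: an open-chain diene, its four-carbon chain running C9, C8, C3, C4, and carbon dioxide, built from C5, O7 and the carbonyl oxygen. C9-C5 breaks, and C4-O7 breaks. C9-C8 rises to a double bond, and C3-C4 rises to a double bond. O7-C5 also rises to a double bond, which gives C5 two double bonds to oxygen. C8-C3 drops to a single bond, and it links the two double bonds of the diene. The one changed group is the aryl group on C8: the 4-methoxyphenyl member carries a 4-methoxyphenyl group there, the 4-cyanophenyl member a 4-cyanophenyl group. On both sides this group sits on C8, an atom whose bonds change: a ring atom on the left-hand side, and the inner diene carbon between C9 and C3 on the right-hand side. Within the aryl group, the methoxy group or the cyano group stands on the benzene ring carbon opposite the one bonded to C8.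

Right-hand side less left-hand side, taken between the separate, relaxed molecules of the two sides: that is either member's reaction energy; two reaction energies within 1.0 kcal/mol of each other are too close to call; otherwise the more negative one is named as the lower; only the level changes; the reaction energies stay electronic and in the gas phase; the same structures, those optimised at B3LYP-D3(BJ)/def2-SVP, are used at both levels. Taken at M06-2X/def2-TZVP, the reaction energy is 1.3 kcal/mol in the 4-methoxyphenyl member's case and -0.1 kcal/mol in the 4-cyanophenyl member's: the 4-cyanophenyl member is lower in reaction energy by 1.4 kcal/mol. The 4-methoxyphenyl member's reaction energy at ωB97M-V/def2-TZVP amounts to 1.8 kcal/mol, the 4-cyanophenyl member's to 0.4 kcal/mol; the two differ by 1.4 kcal/mol, with the 4-cyanophenyl member the lower. Subtracting the 4-methoxyphenyl member's reaction energy from the 4-cyanophenyl member's gives the energy of a formal exchange: the 4-cyanophenyl member's reaction forwards, the 4-methoxyphenyl member's backwards. The 4-methoxyphenyl member's reaction energy shifts by +0.5 kcal/mol between M06-2X/def2-TZVP and ωB97M-V/def2-TZVP; the 4-cyanophenyl member's shifts by +0.5 kcal/mol: the difference stays at -1.4 kcal/mol, the same to the tenth. For 387 pairs from 306 reactions of the class, 0.3 kcal/mol is the median size of a difference's change, 0.3 kcal/mol that of a reaction energy's shift; in eight pairs out of ten the change is 0.6 kcal/mol or less; ranking is possible at M06-2X/def2-TZVP for 272 pairs: at ωB97M-V/def2-TZVP the ranking comes out the same in 255, opposite in none, too close to call in 17; that count includes this pair. For one more pair from the class, estimate the difference at ωB97M-V/def2-TZVP by the one at M06-2X/def2-TZVP; eight times out of ten the two lie within 0.6 kcal/mol; the ranking is kept in 255 of 272 ranked pairs; in this class one reaction energy alone shifts no more than a difference changes: 0.3 kcal/mol against 0.3 kcal/mol in the median; whether either level is right in itself, these counts do not say. In this pair the difference is the same to the tenth at both settings, within the rule's 0.6 kcal/mol; the ranking is the same both times: the 4-cyanophenyl member lies lower at M06-2X/def2-TZVP and at ωB97M-V/def2-TZVP.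

How often such an estimate holds was counted on some computed cases of the class; for further cases it may hold less often.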